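`C/[N:2]=[N+:3](\C)[N-:4]C(=O)C(F)(F)F.CC(=O)O[CH:5]=[CH2:6]`

The ring in which the bonds change is built from five atoms, N2, N3 and N4 of one molecule and C5 and C6 of the other: `C/[N:2]=[N+:3](\C)[N-:4]C(=O)C(F)(F)F.CC(=O)O[CH:5]=[CH2:6]>>CC(=O)O[C@H:5]1[N:2](C)[N:3](C)[N:4](C(=O)C(F)(F)F)[CH2:6]1`. As drawn, from left to right, this step is a 1,3-dipolar cycloaddition of an azimine to an alkene. The azimine `C/[N:2]=[N+:3](\C)[N-:4]C(=O)C(F)(F)F` is an open chain of three nitrogen atoms, drawn with a double bond between N2 and N3, a formal positive charge on N3 and a formal negative charge on N4. A methyl group stands on N2 and another on the middle atom N3, while the trifluoroacetyl group stands on N4. The second molecule, vinyl acetate `[CH2:6]=[CH:5]OC(C)=O`, has its double bond between C5 and C6; C5 bears the acetoxy group, and C6 is the methylene end. The product `CC(=O)O[C@@H:5]1[CH2:6][N:4](C(=O)C(F)(F)F)[N:3](C)[N:2]1C` is a single molecule, a saturated five-membered ring of three nitrogen atoms and two carbon atoms. Two bonds are new on the product side: N2-C5 joins the methyl-bearing end of the chain to the acetoxy-bearing carbon, and N4-C6 joins the trifluoroacetyl-bearing nitrogen to the methylene carbon. N2-N3 drops to a single bond, and C5-C6 drops to a single bond. No pair of atoms bonded on the left of the drawing stands apart on the right. N3 is the one ring atom that receives no new bond. The formal charges on N3 and N4 are gone in the product, and C5 is drawn there as a stereocentre. Throughout this class two molecules become one; the two reaction energies told here are taken between the separate, relaxed molecules of the two sides, as the product side's energy less the reactant side's; the geometries, the harmonic frequencies and the energies all come from one level, B3LYP-D3(BJ)/def2-SVP in the gas phase; free energies are for ideal gases at 298.15 K, each species at 1 atm. The correction of this step is +19.0 kcal/mol: its reaction energy is -48.1 kcal/mol in electronic energy and -29.1 kcal/mol in free energy. By itself the entropy term is +15.5 kcal/mol: of two molecules' translation and rotation only one molecule's is left in the product; the remaining +3.5 kcal/mol of the correction comes from zero-point energy and thermal enthalpy. Over all 22,021 computed steps in which two molecules become one, whatever their class, none larger than 28 non-hydrogen atoms, the median correction is +18.1 kcal/mol, four in five from +16.1 kcal/mol to +19.7 kcal/mol; for a step whose class is not counted, that gives: electronic reaction energy plus 18.1 kcal/mol, margin 2.0 kcal/mol. The margin is too narrow for some kinds of joining, though, whose correction is only about 15 kcal/mol. In this class by itself 232 steps are counted: a median correction of +19.0 kcal/mol, with four in five from +17.4 kcal/mol to +19.8 kcal/mol; the step told here stands inside that range. The reaction energy in free energy of a further step of this class is estimated by its electronic reaction energy plus 19.0 kcal/mol, the margin being 1.6 kcal/mol, that range's farthest reach from its median; it is the correction's spread that the margin measures: how accurate the reaction energy is at this level is another matter. The coarser rule, worked on this step, gives -30.0 kcal/mol where the calculation has -29.1 kcal/mol: 0.9 kcal/mol apart, inside the coarser rule's margin of 2.0 kcal/mol. The class's rule on this step: -48.1 kcal/mol plus 19.0 kcal/mol gives -29.1 kcal/mol, which is the computed value to the tenth; the nearer estimate is the class's.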